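On the board we write `CCOc1cccc[c:5]1[O:7][C:4](C)=[S:8]>>CCOc1cccc[c:5]1[S:8][C:4](C)=[O:7]`, and two bonds carry the change: C5-S8 forms and C5-O7 breaks. The step drawn here, read from left to right, is a 1,3 shift of an aryl group from oxygen to sulfur in O-aryl thiono compounds. The drawing also has C4-S8 dropping to a single bond while O7-C4 rises to a double bond. C5 is a carbon of the benzene ring, and the ethoxy group sits on the neighbouring ring carbon.

We locate the saddle point and the minima on both sides at B3LYP-D3(BJ)/def2-SVP, and every other level we take up today is a single point on those structures. How high does the saddle point stand above the reactant? What energy separates the reactant from the product? And how far does each number differ from one level to the next?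

Energies are given in electronic energy at B3LYP-D3(BJ)/def2-SVP in the gas phase and a barrier is counted from the reactant at its lowest located minimum, unless something else is named. For the level of the geometry itself, the calculation gives a 44.1 kcal/mol barrier above the reactant at its lowest located minimum, in electronic energy at B3LYP-D3(BJ)/def2-SVP in the gas phase. On the product side we write down a reaction energy of -12.0 kcal/mol between the reactant and the product, each at its lowest located minimum, in electronic energy at B3LYP-D3(BJ)/def2-SVP in the gas phase.

Now we strip the dispersion term and keep the basis set. This single point yields a 44.5 kcal/mol barrier above the reactant at its lowest located minimum, in electronic energy at B3LYP/def2-SVP//B3LYP-D3(BJ)/def2-SVP in the gas phase. The same structures carry a reaction energy of -11.5 kcal/mol between the reactant and the product, each at its lowest located minimum, in electronic energy at B3LYP/def2-SVP//B3LYP-D3(BJ)/def2-SVP in the gas phase. At B3LYP-D3(BJ)/def2-SVP, in electronic energy, the D3(BJ) dispersion term moves the barrier, counted from the reactant at its lowest located minimum, by 0.4 kcal/mol: the two values count as about the same.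

Next we change the basis set and put the dispersion term back. Here we have a 43.2 kcal/mol barrier above the reactant at its lowest located minimum, in electronic energy at B3LYP-D3(BJ)/6-31G(d)//B3LYP-D3(BJ)/def2-SVP in the gas phase. Set against B3LYP-D3(BJ)/def2-SVP, B3LYP-D3(BJ)/6-31G(d)//B3LYP-D3(BJ)/def2-SVP moves the barrier, counted from the reactant at its lowest located minimum, by 0.9 kcal/mol: the two values count as about the same; both barriers are in electronic energy in the gas phase. For the two minima we note a reaction energy of -11.6 kcal/mol between the reactant and the product, each at its lowest located minimum, in electronic energy at B3LYP-D3(BJ)/6-31G(d)//B3LYP-D3(BJ)/def2-SVP in the gas phase.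

We stay with that basis set and take the dispersion term away once more. The board now carries a 43.6 kcal/mol barrier above the reactant at its lowest located minimum, in electronic energy at B3LYP/6-31G(d)//B3LYP-D3(BJ)/def2-SVP in the gas phase. Set against B3LYP-D3(BJ)/def2-SVP, B3LYP/6-31G(d)//B3LYP-D3(BJ)/def2-SVP moves the barrier, counted from the reactant at its lowest located minimum, by 0.5 kcal/mol: the two values count as about the same; both barriers are in electronic energy in the gas phase. Beside it we put a reaction energy of -11.1 kcal/mol between the reactant and the product, each at its lowest located minimum, in electronic energy at B3LYP/6-31G(d)//B3LYP-D3(BJ)/def2-SVP in the gas phase.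

One level remains, with a different functional and a different basis set. On these structures we find a 49.1 kcal/mol barrier above the reactant at its lowest located minimum, in electronic energy at M06-2X/def2-TZVP//B3LYP-D3(BJ)/def2-SVP in the gas phase. Set against B3LYP-D3(BJ)/def2-SVP, M06-2X/def2-TZVP//B3LYP-D3(BJ)/def2-SVP raises the barrier, counted from the reactant at its lowest located minimum, by 5.0 kcal/mol; both barriers are in electronic energy in the gas phase. We close the board with a reaction energy of -11.9 kcal/mol between the reactant and the product, each at its lowest located minimum, in electronic energy at M06-2X/def2-TZVP//B3LYP-D3(BJ)/def2-SVP in the gas phase.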